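Hydrogens alone sit on the two reacting carbons of `[CH:7]#[N+:9][O-:8].[CH2:5]=[O:4]>>[CH:7]1=[N:9][O:8][CH2:5][O:4]1`.

The step drawn here, read from left to right, is a 1,3-dipolar cycloaddition of a nitrile oxide to a carbonyl group.

What is each molecule? `[CH:7]#[N+:9][O-:8]` is the parent nitrile oxide, a chain of three heavy atoms: C7, N9 and O8. C7 carries one hydrogen and a triple bond to N9. N9 carries the formal positive charge. O8, bonded to N9 alone, carries the formal negative charge. `[CH2:5]=[O:4]` is formaldehyde: C5 carries two hydrogens and a double bond to O4, and O4 has no other partner.

Which atoms find new partners? The two ends of the chain do, and so do the two atoms of the carbonyl group. C7 pairs with O4, and O8 pairs with C5. Each pair therefore joins a carbon of one molecule to an oxygen of the other.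

Which bonds change as drawn? Two bonds form: C7-O4 and O8-C5. C7-N9 drops to a double bond. O4-C5 drops to a single bond. No bond breaks in the drawing, and all three hydrogens stay on the carbons that carry them in the reactants.

What becomes of the formal charges? The drawn product carries none, on N9 or on O8.

What is new in the product? `[CH:7]1=[N:9][O:8][CH2:5][O:4]1` is a ring of five atoms, running C7, N9, O8, C5, O4 and closed by the two new bonds. C7 now bears its hydrogen, a double bond to N9 and a single bond to O4, and C5 is a methylene group between two oxygens.

In this class two molecules meet at the saddle point; level, geometries and harmonic frequencies: B3LYP-D3(BJ)/def2-SVP, gas phase; both barriers count from the separated molecules. Added here is the change in zero-point energy, the energy that a molecule's vibrations keep even at absolute zero. In electronic energy 11.7 kcal/mol, with zero-point energy 14.1 kcal/mol: this reaction's correction comes to +2.4 kcal/mol. In the 47 reactions counted for this class the median correction is +1.0 kcal/mol, four in five from +0.7 kcal/mol to +1.7 kcal/mol. For a further reaction of the class: its electronic barrier plus 1.0 kcal/mol, margin 0.7 kcal/mol: enough in at least four of five counted reactions. For this reaction the sum is 12.7 kcal/mol, the computed barrier 14.1 kcal/mol: a gap of 1.4 kcal/mol, outside the margin.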